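Which bonds form and which break? `C/[N:1]=[C:7]1/[C@@H]2C[C@@H:11]2[O:10]1>>C[NH:1][C:7]1=[O+:10][C-:11]2C[C@@H]12`. I take the first reaction and read its labels one at a time. N1-H11 forms. C11-H11 breaks. One hydrogen, H11, leaves the carbon C11 and ends on the nitrogen N1. I fix that and go on to the skeleton.

The reactant is `C/[N:1]=[C:7]1/[C@@H]2C[C@@H:11]2[O:10]1`. N1 carries a methyl group and is drawn with a double bond to C7. C7 is a ring carbon. Its two ring neighbours are O10 and an unlabelled carbon with one hydrogen. O10 is bonded on to C11, and C11 bears H11. C11 is bonded to the unlabelled carbon too, which completes the ring. The ring with the oxygen in it has four members. A methylene group bridges two of its carbons, and I read a three-membered carbon ring fused to the four-membered one. Two small rings, one shared edge.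

Two drawn bonds change their order. N1-C7 drops to a single bond. C7-O10 rises to a double bond. The double bond at C7 has moved from the nitrogen side to the oxygen side.

The product is `C[NH:1][C:7]1=[O+:10][C-:11]2C[C@@H]12`. N1 now holds the methyl group, the former H11 and a single bond to C7. O10 is drawn with a positive formal charge. C11 is drawn with a negative formal charge and has no hydrogen on it. Both rings stand as they did. New at the end are a nitrogen with a hydrogen and a pair of opposite formal charges on neighbouring atoms.

`c1n[c:3](=[O:9])[cH:4][cH:6][nH]1>>C1=N[C@@:3]23[O:9][C@@H:4]2[C@H:6]3N1`. Now the second reaction, same procedure. O9-C4 forms. C3-C6 forms. I find no broken bond in the drawing. I commit to two new bonds and look at the skeleton.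

The reactant is `c1n[c:3](=[O:9])[cH:4][cH:6][nH]1`. It is one six-membered ring with two nitrogens in it. One nitrogen bears a hydrogen; the other bears none. C3 is the ring carbon that holds O9 outside the ring, drawn with a double bond. C4 is the neighbour of C3, and C6 is the neighbour of C4. C4 and C6 bear one hydrogen each. One further ring carbon, also with one hydrogen, is bonded to both nitrogens.

O9-C3 drops to a single bond. O9 then has two single bonds, one to C3 and one to C4. That gives a three-membered ring with the oxygen in it. The other new bond gives a three-membered ring of carbons alone. The two small rings share an edge. What is left of the old ring has five members and keeps both nitrogens. The product is `C1=N[C@@:3]23[O:9][C@@H:4]2[C@H:6]3N1`. I see no formal charge on it. Every hydrogen is on the atom that bore it at the start.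

Now the two side by side, from the drawings alone. Alike: each reaction turns one ring compound with nitrogen and oxygen into another. Each has a carbon whose double bond to an atom outside the ring is drawn single at the end. Each product holds a three-membered carbon ring. Unlike: in the first reaction the small rings are there from the start and the ring skeleton is kept; in the second reaction they are new. The first reaction moves a hydrogen; the second moves none. The first product is drawn with two formal charges; the second with none. The hydrogen counts differ too. The first reactant has seven bonds to hydrogen: three in the methyl group, two in the methylene group, one on each carbon of the shared edge. The second reactant has four: three on ring carbons and one on nitrogen.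

Put into one line, one or more of the bonds that form or break in the first reaction end at a hydrogen atom, in the second reaction none does; both start from one molecule and end as one. Each barrier is counted from the minimum at the reactant end of the path; all stand at ωB97M-V/def2-TZVP on geometries from B3LYP-D3(BJ)/def2-SVP in the gas phase. Zero-point and thermal terms come from a frequency calculation at B3LYP-D3(BJ)/def2-SVP, at 298.15 K. The first reaction's barrier in kcal/mol: electronic energy 99.1; with zero-point energy 95.0; enthalpy 94.8; free energy (harmonic, 1 atm) 95.5; free energy (low modes after Grimme, 1 M) 95.4. For the second reaction, in kcal/mol: 97.6 in electronic energy, 95.0 with zero-point energy, 94.8 as an enthalpy, 95.5 as a free energy (harmonic, 1 atm), 95.5 as a free energy (low modes after Grimme, 1 M). From 1 atm to 1 M neither free-energy barrier moves: in each reaction one species becomes one saddle point. The low modes' treatment after Grimme moves the first reaction's barrier by -0.1 and the second's by 0.0 kcal/mol in the last step, apart from the standard state.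

For the hydrogen shift and the double ring closure, in electronic energy the first reaction's barrier is the higher by 1.5 kcal/mol; in free energy (low modes after Grimme, 1 M) the two lie within 1.0 kcal/mol of each other: the gap has closed to within that mark. Hydrogen H11 goes from C11 to N1, and among the 624 reactions from one molecule, where a hydrogen goes from carbon to nitrogen, the zero-point step has a median of -3.9 and its first and last tenth at -4.9 and -3.1 kcal/mol: the first reaction's, -4.1 kcal/mol, lies between these two tenths. In the ring closure all four hydrogens keep their places, and among the 5,257 reactions from one molecule with no hydrogen among the atoms whose bonds form or break the zero-point step has a median of -1.9 and its first and last tenth at -3.3 and -0.8 kcal/mol: the second reaction's, -2.6 kcal/mol, lies between these two tenths. Back to the pair, shift beside closure: zero-point energy shifts the first reaction's barrier by -4.1 and the second reaction's by -2.6 kcal/mol; 1.5 kcal/mol lies between the two steps, and the lower one is the first reaction's. Counting the bonds to hydrogen off the two reactants, the first reaction has seven modes above 2,500 cm-1 in the reactant and six at the saddle point; the second has four and four; in both the first count equals the number of bonds to hydrogen atoms. C11-H11 breaks in the shift, and of the two zero-point steps the modes above 2,500 cm-1 give -4.6 in the first reaction and 0.0 kcal/mol in the second, 4.6 kcal/mol apart, the lower in the first reaction; all other modes together give +0.5 in the first and -2.6 kcal/mol in the second. Looking beyond my two drawings, the zero-point step is the lower where a hydrogen is among the atoms whose bonds form or break, as in 79 of 100 pairs of this kind. In the first reaction the bond to hydrogen that is being broken has lost its stiff stretch at the saddle point: that motion has become the way over the barrier; half a quantum of a stretch near 3,000 cm-1, some 4 kcal/mol, is no longer there to be paid.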